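`C[C@@:6]12CC[C@@H:3]([N:8]=[N:2]1)[N:4]=[N:5]2>>C[C:6]1=[N:2][N:8]=[CH:3]CC1.[N:4]#[N:5]`

`CN(C)C(=O)[C@@H]1C[C@H:3]2[N:8]=[N:2][C@:6]1(C)[N:5]=[N:4]2>>CN(C)C(=O)[C@@H]1C[CH:3]=[N:8][N:2]=[C:6]1C.[N:4]#[N:5]`

Taken from left to right as drawn, each of the two reactions is a retro-Diels-Alder loss of dinitrogen from the bridged adduct of an azine and an alkene or allene.

Common to the hydrogen member and the dimethylcarbamoyl member is the bridged core on the left-hand side. Its bridgehead atoms, C6 with a methyl group and C3 with a hydrogen, are joined by three bridges: N2 and N8, doubly bonded to each other; N5 and N4, doubly bonded to each other; and a chain of two carbons. On the right-hand side of each reaction stand two molecules: dinitrogen, made of N4 and N5, and a six-membered ring holding C6, N2, N8 and C3. C6-N5 breaks, and N4-C3 breaks. C6-N2 and C3-N8 each rise to a double bond, N8-N2 drops to a single bond, and N5-N4 rises to a triple bond.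

The one changed group stands on the chain carbon bonded to C6. In the hydrogen member that carbon bears a hydrogen there; in the dimethylcarbamoyl member it bears the dimethylcarbamoyl group, attached through the carbonyl carbon. A methylene carbon lies between that carbon and C3. On the right-hand side the group stands on the same carbon, next to C6, which is now doubly bonded to N2.

The structures of reactants and products were optimised once, at B3LYP-D3(BJ)/def2-SVP, and their harmonic frequencies come from that level too; right-hand side less left-hand side, taken between the separate, relaxed molecules of the two sides: that is either member's reaction energy; only the kind of energy changes; level and medium stay B3LYP-D3(BJ)/def2-SVP and the gas phase; which member has the lower, that is the more negative, reaction energy is said only for differences above 1.0 kcal/mol; free energy is meant at 298.15 K, with each molecule as an ideal gas at 1 atm; one molecule ends as two in both reactions: translation and rotation are gained at the cost of vibration, a gain of entropy that the free energy counts and the electronic energy does not.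

In electronic energy the reaction energy of the hydrogen member is -32.3 kcal/mol and that of the dimethylcarbamoyl member -33.9 kcal/mol; the dimethylcarbamoyl member's reaction energy is the lower of the two, by 1.6 kcal/mol.

In free energy the hydrogen member shows a reaction energy of -47.5 kcal/mol, the dimethylcarbamoyl member one of -49.3 kcal/mol; the two differ by 1.8 kcal/mol, with the dimethylcarbamoyl member the lower.

Subtracting the hydrogen member's reaction energy from the dimethylcarbamoyl member's gives the energy of a formal exchange: the dimethylcarbamoyl member's reaction forwards, the hydrogen member's backwards.

Between electronic energy and free energy the shifts in reaction energy are -15.2 kcal/mol for the hydrogen member, -15.4 kcal/mol for the dimethylcarbamoyl member: the difference goes from -1.6 kcal/mol to -1.8 kcal/mol, a change of 0.2 kcal/mol.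

For 416 counted pairs from 385 reactions of the class, this change of the kind of energy shifts a reaction energy by 15.3 kcal/mol and the difference within a pair by 0.2 kcal/mol, median sizes; in eight pairs out of ten the difference changes by at most 0.4 kcal/mol; 191 pairs can be ranked in electronic energy, and in free energy the ranking is unchanged in 174, reversed in none and lost, as too close, in 17; this pair was itself counted for the class.

For one more pair from the class, carry the difference in electronic energy over unchanged; eight times out of ten the difference in free energy lies within 0.4 kcal/mol of that; of the 191 ranked pairs the ranking survives in 174; one reaction energy alone shifts by 15.3 kcal/mol in the median, at least double the 0.2 kcal/mol of a difference; agreement between the two settings is counted; the accuracy of the harmonic treatment is a separate matter.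

For this pair the rule is off by 0.2 kcal/mol, a miss within the 0.4 kcal/mol that covers eight pairs in ten; and the dimethylcarbamoyl member keeps the lower reaction energy from electronic energy to free energy.

How often such an estimate holds was counted on some computed cases of the class; for further cases it may hold less often.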